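Let us work through this step together: `c1(C)nc2ccc(CN(C[C:5]#[CH:4])c3ccc(cc3)C(NCc3nc(C)cs3)=O)cc2c(n1)O.C1([N:6]=[N+:7]=[N-:9])CCCCC1>>c1c(N(Cc2ccc3c(c(nc(C)n3)O)c2)C[c:5]2[n:9][n:7][n:6](C3CCCCC3)[cH:4]2)ccc(C(=O)NCc2scc(n2)C)c1`.

The forecaster thought of an azide meeting a terminal alkyne with no metal on hand. This is a cycloaddition of an azide to a terminal alkyne that gives the 1,4-triazole. The forecaster had the drawings, the bonds that change, the method and what was asked, and no number.

Read the drawing with me. What is bonded to what? In the substrate, C4 and C5 are the two alkyne carbons. C4 carries a hydrogen and C5 carries a methylene group. In the cyclohexyl azide, N6 carries the cyclohexyl ring, N7 is the central nitrogen and N9 is the terminal one. In the product C4 is bonded to N6 and C5 is bonded to N9.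

What about the rest of the substrate? The forecaster reasoned that the large substrate groups lay well away from the reacting atoms. It judged that they should matter mainly by shaping how the partners sit. The methylene spacer should insulate the alkyne from the aniline nitrogen. The forecaster concluded that the alkyne would get little polar assistance.

What would set the height of the barrier? The forecaster argued that the main cost should be bending the azide and the alkyne into the reactive shape. It expected little compensation from orbital interaction.

And the forming bonds? The forecaster pictured a mildly asymmetric transition state. It reasoned that C4 was unhindered and that N6 was the more nucleophilic end of the azide. It expected C4-N6 to be the shorter of the two forming bonds and C5-N9, at the substituted carbon, to be the longer.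

Now you can turn to the calculation. The source of both energies and geometries is a neural network potential, OrbMol v2. The potential was trained to match ωB97M-V/def2-TZVPD. A small network trained on related steps at the potential's target DFT level corrected geometries and energies alike. The measure is gas-phase electronic energy, from the partners' complex.

How high is the step? The calculation arrives at a 21.9 kcal/mol barrier. The blind forecast of 25.0 kcal/mol for the barrier ended up 3.1 kcal/mol too high. Over the whole step you have an energy change of -72.5 kcal/mol from start to end of the path. A single conformer and arrangement of the partners was followed, and a lower one is not ruled out.

What do the bonds look like at the transition state? GFN2-xTB gave the Wiberg bond orders and the charges. The alkyne unit has a bond order of 2.58 for C4-C5 in the transition structure. The azide unit shows a bond order of 1.47 for N6-N7 and a bond order of 2.08 for N7-N9. Between the two partners stand a bond order of 0.26 for C4-N6 and a bond order of 0.26 for C5-N9.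

Now for the distances, and you should keep the product in view. The product has a C4-N6 distance of 1.35 Å at the path's end and C5-N9 at 1.35 Å in the path's last minimum. How far apart are these atoms at the saddle point? The calculation puts C4-N6 at 2.11 Å in the transition state. The guess of 2.12 Å for C4-N6 proved 0.01 Å too long. The optimised structure has C5-N9 at 2.17 Å in the transition structure. The guess of 2.24 Å for C5-N9 lay 0.07 Å too long.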